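The bonds to be made and broken are read off the reaction as drawn, `C=[C:2]([N:4]=[C:7]=N)[C:9](=O)O>>[H]/N=[C:7](/[N:4]=[C:2]=C)[C:9](=O)O`: C9-C7 forms and C9-C2 breaks. This step is classed by the bonds that change in it: a carbon-carbon bond forms, a carbon-carbon bond breaks, a carbon-nitrogen single bond becomes a double bond and a carbon-nitrogen double bond becomes a single bond; the other members are steps that start from one molecule, taken from two public data sets and computed anew, that share this pattern. Membership goes by the changing bonds and by which of them share an atom, not by what else the molecule bears; the largest member has 10 non-hydrogen atoms. The reactant is an acrylic acid with a carbodiimide on its alpha carbon. C2 carries a double bond to the methylene carbon, a single bond to the carboxyl carbon C9 and a single bond to N4. N4 links C2 to C7, the central carbon of the carbodiimide, which has double bonds to N4 and to the terminal nitrogen, and that nitrogen bears one hydrogen. C9 bears the carbonyl oxygen and the hydroxyl group of the acid. In the same step, C2-N4 rises to a double bond and N4-C7 drops to a single bond. At the saddle point the reacting atoms C2, N4, C7 and C9 form a ring of four atoms. The product is a ketenimine: the new C9-C7 bond gives C7 the carboxyl group beside its double bond to the terminal nitrogen and its single bond to N4, and C2 now bears two double bonds, one to the methylene carbon and one to N4. The two barriers told here count from the minimum at the reactant end of the path; in this class one molecule passes through the saddle point; all at B3LYP-D3(BJ)/def2-SVP in the gas phase, the geometries and harmonic frequencies too. No vibration is ever at rest; what all of them keep at absolute zero is the zero-point energy, and its change enters the barrier. This step's barrier is 90.0 kcal/mol in electronic energy and 87.1 kcal/mol with zero-point energy: a correction of -2.9 kcal/mol. Counted over 139 of the class's steps, the correction has a median of -2.6 kcal/mol; the middle four fifths reach from -3.7 kcal/mol to -1.7 kcal/mol; the step told here lies inside that range. A margin of 1.1 kcal/mol around the electronic barrier less 2.6 kcal/mol took in at least four in five of these steps: keep it for a further step. What the median correction gives here, 87.4 kcal/mol, misses the computed 87.1 kcal/mol by 0.3 kcal/mol: inside the margin.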